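`O=c1o[cH:1][cH:5][cH:7][c:4]1Cl.FC(F)[C:2]#[CH:3]>>O=C1O[C@H:1]2[CH:5]=[CH:7][C@:4]1(Cl)[C:2](C(F)F)=[CH:3]2`

`O=c1o[cH:1][cH:5][cH:7][c:4]1Cl.[CH:2]#[CH:3]>>O=C1O[C@@H:1]2[CH:5]=[CH:7][C@@:4]1(Cl)[CH:2]=[CH:3]2`

The pair shown is made of two reactions of a single class: from left to right as drawn, a Diels-Alder reaction of a 2-pyrone with an alkyne each time.

Both reactions start from the same chlorinated pyrone, with chlorine on C4 and a hydrogen on C1. On the left-hand side of each, that pyrone stands beside an alkyne whose triple bond joins C2 and C3. On the right-hand side of each stands a single molecule, a bridged bicycle. For a synthetic chemist reading the drawing, the new connections are what counts: two bonds form, C4-C2 and C1-C3, the same pairs of labelled atoms in both reactions. No connection between atoms is cut. C7-C5 rises to a double bond. C4-C7 drops to a single bond, and C5-C1 does too. C2-C3, triple on the left, is drawn double on the right. The one group that changes is the one on C2: the difluoromethyl member has a difluoromethyl group there, and the hydrogen member has a hydrogen. On both sides of the drawing, this group stands directly on an atom whose bonds change. On the left, that atom is one end of the alkyne. On the right, it is a carbon of the double bond, and it is bonded to C4, the carbon bearing the chlorine.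

Reactants and products keep the structures optimised at B3LYP-D3(BJ)/def2-SVP, at whichever level their energy is computed; the reaction energies compared are electronic ones, for the gas phase; reaction energies are ranked with their signs, the more negative being the lower, and not ranked at 1.0 kcal/mol or less apart; either member's reaction energy is a difference between the separate, relaxed molecules of the two sides: right-hand side less left-hand side.

For the reaction energy at M06-2X/def2-TZVP the calculation returns -37.0 kcal/mol for the difluoromethyl member and -34.7 kcal/mol for the hydrogen member; the difluoromethyl member's reaction energy is the lower of the two, by 2.3 kcal/mol.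

At ωB97M-V/def2-TZVP the reaction energy of the difluoromethyl member is -41.8 kcal/mol and that of the hydrogen member -39.1 kcal/mol; the difference comes to 2.7 kcal/mol, and the lower value belongs to the difluoromethyl member.

The difference, the hydrogen member's reaction energy less the difluoromethyl member's, is itself a reaction energy: that of a formal exchange, the hydrogen member's reaction run forwards and the difluoromethyl member's run backwards.

The difluoromethyl member's reaction energy shifts by -4.8 kcal/mol between M06-2X/def2-TZVP and ωB97M-V/def2-TZVP; the hydrogen member's shifts by -4.4 kcal/mol; the difference between the two changes by 0.4 kcal/mol, from +2.3 kcal/mol to +2.7 kcal/mol.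

In this class, where 533 pairs of 315 reactions are counted, the median shift of a reaction energy is 4.8 kcal/mol in size, the median change of a difference 0.5 kcal/mol; eight in ten differences change by 0.8 kcal/mol or less; ranking is possible at M06-2X/def2-TZVP for 421 pairs: at ωB97M-V/def2-TZVP the ranking comes out the same in 389, opposite in none, too close to call in 32; this pair was itself counted.

If a further pair from the class is to be judged, estimate the difference at ωB97M-V/def2-TZVP by the one at M06-2X/def2-TZVP; eight times out of ten the two lie within 0.8 kcal/mol; of the 421 ranked pairs the ranking survives in 389; single reaction energies are shifted at least twice as much, 4.8 kcal/mol against 0.5 kcal/mol in the median; the 0.8 kcal/mol reflects how the differences scatter, not how accurate either level is.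

Held against that rule, this pair's difference changes by 0.4 kcal/mol, within the rule's 0.8 kcal/mol; and the difluoromethyl member keeps the lower reaction energy from M06-2X/def2-TZVP to ωB97M-V/def2-TZVP.

How often such an estimate holds was counted on some computed cases of the class; for further cases it may hold less often.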